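Let us start at the reactant end, with both partners intact on the board. One is `C/[N+:7]([O-:6])=[CH:2]/C1CC1`: C2 is doubly bonded to N7, N7 carries the formal positive charge and a methyl group, O6 carries the formal negative charge, and a cyclopropyl ring hangs on C2. The other is `N#CC[CH:5]=[CH2:1]`: a terminal alkene, C1 being the methylene end and C5 the inner carbon, which holds the methylene group that leads to the cyano group. The product we are heading for is `C[N:7]1[O:6][CH2:1][C@H:5](CC#N)[C@@H:2]1C1CC1`, a five-membered ring of one nitrogen, one oxygen and three carbons.

We read the bookkeeping off the drawings. C2-C5 forms. O6-C1 forms. C2-N7 drops to a single bond, and C5-C1 drops to a single bond as well. The cyclopropyl ring, the cyano group and the methyl group on nitrogen are carried through unchanged. The shape of the transition state in this calculation is exo.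

That leaves us with questions that the drawings do not settle. How high is the climb? Where along the path does the transition state lie? And do the carbon-carbon bond and the carbon-oxygen bond close one after the other, or as a pair?

Two conventions go up in the corner of the board, so that we all read the numbers alike. For anything that says how much of a bond is there, bond orders are Wiberg bond orders in the IAO basis. For anything in kilocalories, energies are given in electronic energy at B3LYP-D3(BJ)/def2-SVP in the gas phase, unless something else is named, and a barrier is counted from the complex of the two partners.

Now we walk along the path. Near its start, what we want to see is how wide the two gaps between the partners are, and what the energy is at that place. In the calculation, 4% into the stretch of the path in which the bonds change, the electronic energy at B3LYP-D3(BJ)/def2-SVP in the gas phase stands at 9.6 kcal/mol above the complex of the two partners; C2-C5 is 2.82 Å long (bond order 0.05), O6-C1 is 2.54 Å long (0.07).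

The next thing to ask for is the top. The computed path has a barrier of 21.7 kcal/mol in electronic energy above the complex of the two partners at B3LYP-D3(BJ)/def2-SVP in the gas phase. On the same geometries, the second method gives a barrier of 23.9 kcal/mol in electronic energy above the complex of the two partners at ωB97M-V/def2-TZVP//B3LYP-D3(BJ)/def2-SVP in the gas phase. As for the place of that top, the transition state lies at 54% of the stretch of the path in which the bonds change. We keep our eyes on the same two gaps there, carbon to carbon and oxygen to carbon, and ask which has come further: at the transition state, O6-C1 and C2-C5 are about equally far along.

Beyond the top we look once again at the same two contacts, their lengths and their bond orders, on the product side. There, 76% into the stretch of the path in which the bonds change, the electronic energy at B3LYP-D3(BJ)/def2-SVP in the gas phase stands at 13.9 kcal/mol above the complex of the two partners; C2-C5 is 1.93 Å long (bond order 0.71), O6-C1 is 1.82 Å long (0.69).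

What remains is the question of sequence over the whole walk, from the separate partners to the closed ring. The optimised path settles it for us: along the path C2-C5 and O6-C1 change together.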